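`COC[C@H:7](C)[C:2](=O)[N:3]=[N+:6]=[N-:5]>>COC[C@H:7](C)[N:3]=[C:2]=O.[N:6]#[N:5]`

`CC(C)O[C@H:7](C)[C:2](=O)[N:3]=[N+:6]=[N-:5]>>CC(C)O[C@H:7](C)[N:3]=[C:2]=O.[N:6]#[N:5]`

The pair shown is made of two reactions of a single class: each time, from left to right as drawn, a Curtius rearrangement.

The methoxymethyl member and the isopropoxy member have the same reacting atoms: C7, C2, N3, N6 and N5. On the left-hand side of each stands one molecule, an acyl azide, in which C7 is joined to the carbonyl carbon C2 and C2 carries the azide chain N3, N6, N5. On the right-hand side stand two molecules: an isocyanate, in which C7 is joined to N3 and N3 to C2, and dinitrogen, made up of N6 and N5. The right-hand side has one new bond, C7-N3. Two bonds are gone: C7-C2 breaks and N3-N6 breaks. C2-N3 rises to a double bond, and N6-N5, drawn double on the left-hand side, is a triple bond on the right-hand side. The one changed group sits on C7, an atom whose bonds change, on both sides: beside C2 on the left-hand side and beside N3 on the right-hand side. In the methoxymethyl member, its methylene carbon is joined to C7, with the ether oxygen one bond beyond. In the isopropoxy member, its oxygen is joined directly to C7.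

Only the level changes; the reaction energies stay electronic and in the gas phase; right-hand side less left-hand side, taken between the separate, relaxed molecules of the two sides: that is either member's reaction energy; a difference of 1.0 kcal/mol or less is too close to call; above that, the lower reaction energy is the more negative or less positive one; at neither level is a structure relaxed again: reactants and products stand as optimised at B3LYP-D3(BJ)/def2-SVP.

Taken at M06-2X/def2-TZVP, the reaction energy is -54.5 kcal/mol in the methoxymethyl member's case and -58.2 kcal/mol in the isopropoxy member's: the isopropoxy member is lower in reaction energy by 3.7 kcal/mol.

The methoxymethyl member's reaction energy at ωB97M-V/def2-TZVP amounts to -55.1 kcal/mol, the isopropoxy member's to -58.8 kcal/mol: a difference of 3.7 kcal/mol, and the isopropoxy member lies lower.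

Subtracting the methoxymethyl member's reaction energy from the isopropoxy member's gives the energy of a formal exchange: the isopropoxy member's reaction forwards, the methoxymethyl member's backwards.

As the level changes, the methoxymethyl member's reaction energy shifts by -0.6 kcal/mol, the isopropoxy member's by -0.6 kcal/mol; the difference is -3.7 kcal/mol both times: unchanged to the tenth.

Within the class (297 counted pairs from 203 reactions), 0.1 kcal/mol is the median size of a difference's change, 0.2 kcal/mol that of a reaction energy's shift; in eight pairs out of ten the change is 0.3 kcal/mol or less; a lower member can be named at M06-2X/def2-TZVP in 143 pairs: at ωB97M-V/def2-TZVP the same member is lower in 138, the other in none, and the call is too close in 5; the pairs counted for the class include this pair.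

On a further pair from this class, estimate the difference at ωB97M-V/def2-TZVP by the one at M06-2X/def2-TZVP; eight times out of ten the two lie within 0.3 kcal/mol; of the 143 ranked pairs the ranking survives in 138; a difference changes by 0.1 kcal/mol in the median, a reaction energy on its own shifts by 0.2 kcal/mol: at least twice as much; whether either level is right in itself, these counts do not say.

The rule holds exactly here: the difference is the same to the tenth at both settings; the ranking is the same both times: the isopropoxy member lies lower at M06-2X/def2-TZVP and at ωB97M-V/def2-TZVP.

How often such an estimate holds was counted on some computed cases of the class; for further cases it may hold less often.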